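Which bonds have to be made in `CS(=O)(=O)[C:7]([CH:2]=[CH2:9])=[CH2:4].FC[CH:5]=[O:8]>>CS(=O)(=O)[C:7]1=[CH:2][CH2:9][O:8][C@@H:5](CF)[CH2:4]1`? Two bonds form, C4-C5 and C9-O8, and each closes the same ring. What has to be broken? In the drawing no bond is severed outright, yet C5-O8 drops to a single bond, C4-C7 drops to a single bond and C2-C9 drops to a single bond, while C7-C2 rises to a double bond. The drawn product `CS(=O)(=O)[C:7]1=[CH:2][CH2:9][O:8][C@@H:5](CF)[CH2:4]1` holds a ring of six atoms, C7, C2, C9, O8, C5 and C4, with the methylsulfonyl group on C7 and the fluoromethyl group on C5. As drawn, from left to right, this step is a hetero-Diels-Alder reaction of a diene with a heterodienophile.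

What has to be known about this step? The saddle point and the minima on both sides were optimised at B3LYP-D3(BJ)/def2-SVP, and at the saddle point the reacting atoms form a ring of six atoms, with an exo shape. Every other level here is a single point on those geometries. How high is the barrier, how much energy lies between the two sides, and how much of each number depends on the level chosen?

Energies are given in electronic energy at B3LYP-D3(BJ)/def2-SVP in the gas phase and a barrier is counted from the separated molecules, unless something else is named. The calculation gives a 17.7 kcal/mol barrier above the separated molecules, in electronic energy at B3LYP-D3(BJ)/def2-SVP in the gas phase. For the two sides it has a reaction energy that comes to -33.0 kcal/mol between the separate, relaxed molecules of the two sides, in electronic energy at B3LYP-D3(BJ)/def2-SVP in the gas phase.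

A sceptic asks next what becomes of these numbers when the basis set alone is changed. One single point brings a 16.5 kcal/mol barrier above the separated molecules, in electronic energy at B3LYP-D3(BJ)/6-31G(d)//B3LYP-D3(BJ)/def2-SVP in the gas phase, beside a reaction energy that comes to -33.2 kcal/mol between the separate, relaxed molecules of the two sides, in electronic energy at B3LYP-D3(BJ)/6-31G(d)//B3LYP-D3(BJ)/def2-SVP in the gas phase. Going from B3LYP-D3(BJ)/def2-SVP to B3LYP-D3(BJ)/6-31G(d)//B3LYP-D3(BJ)/def2-SVP, in electronic energy in the gas phase, lowers the barrier, counted from the separated molecules, by 1.2 kcal/mol.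

Does a second change of basis set tell the same thing? A further single point brings a 21.2 kcal/mol barrier above the separated molecules, in electronic energy at B3LYP-D3(BJ)/def2-TZVP//B3LYP-D3(BJ)/def2-SVP in the gas phase. Against it stands a reaction energy that comes to -26.4 kcal/mol between the separate, relaxed molecules of the two sides, in electronic energy at B3LYP-D3(BJ)/def2-TZVP//B3LYP-D3(BJ)/def2-SVP in the gas phase. Going from B3LYP-D3(BJ)/def2-SVP to B3LYP-D3(BJ)/def2-TZVP//B3LYP-D3(BJ)/def2-SVP, in electronic energy in the gas phase, raises the barrier, counted from the separated molecules, by 3.5 kcal/mol.

What of a different functional, taken with two basis sets in turn? The first of this pair carries a 22.5 kcal/mol barrier above the separated molecules, in electronic energy at M06-2X/6-311+G(d,p)//B3LYP-D3(BJ)/def2-SVP in the gas phase, with a reaction energy that comes to -34.5 kcal/mol between the separate, relaxed molecules of the two sides, in electronic energy at M06-2X/6-311+G(d,p)//B3LYP-D3(BJ)/def2-SVP in the gas phase. Going from B3LYP-D3(BJ)/def2-SVP to M06-2X/6-311+G(d,p)//B3LYP-D3(BJ)/def2-SVP, in electronic energy in the gas phase, raises the barrier, counted from the separated molecules, by 4.8 kcal/mol.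

And the second of the pair? It carries a 23.5 kcal/mol barrier above the separated molecules, in electronic energy at M06-2X/def2-TZVP//B3LYP-D3(BJ)/def2-SVP in the gas phase, with a reaction energy that comes to -34.0 kcal/mol between the separate, relaxed molecules of the two sides, in electronic energy at M06-2X/def2-TZVP//B3LYP-D3(BJ)/def2-SVP in the gas phase. Going from B3LYP-D3(BJ)/def2-SVP to M06-2X/def2-TZVP//B3LYP-D3(BJ)/def2-SVP, in electronic energy in the gas phase, raises the barrier, counted from the separated molecules, by 5.8 kcal/mol.

One further functional remains to ask about, this time on the basis set of the optimisation. The remaining single point brings a 21.8 kcal/mol barrier above the separated molecules, in electronic energy at ωB97X-D/def2-SVP//B3LYP-D3(BJ)/def2-SVP in the gas phase, with a reaction energy that comes to -38.6 kcal/mol between the separate, relaxed molecules of the two sides, in electronic energy at ωB97X-D/def2-SVP//B3LYP-D3(BJ)/def2-SVP in the gas phase beside it. Going from B3LYP-D3(BJ)/def2-SVP to ωB97X-D/def2-SVP//B3LYP-D3(BJ)/def2-SVP, in electronic energy in the gas phase, raises the barrier, counted from the separated molecules, by 4.1 kcal/mol.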